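`c1ccc([N-:2][N+:4]#[CH:3])cc1.[CH2:1]=[O:8]`

Five atoms make up the ring in which the bonds change: N2, N4, C3, O8 and C1. The step as drawn is `c1ccc([N-:2][N+:4]#[CH:3])cc1.[CH2:1]=[O:8]>>c1ccc([N:2]2[N:4]=[CH:3][O:8][CH2:1]2)cc1`. The step drawn here, read from left to right, is a 1,3-dipolar cycloaddition of a nitrile imine to a carbonyl group. Partner A is `[CH:3]#[N+:4][N-:2]c1ccccc1`, which bears N2, C3 and N4, and partner B is `[CH2:1]=[O:8]`, which bears C1 and O8.

Which bonds have to change? Comparing the two sides of the drawing, two bonds form: C3-O8 is one new bond and N2-C1 is the other, and these two close the ring. C3-N4 is drawn triple on the left and double on the right. O8-C1 drops to a single bond.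

What sits on the reacting atoms? Partner A carries a phenyl ring on N2, and this atom bears the formal negative charge. N4, in the middle of the chain, bears the formal positive charge, and C3, at the other end, carries one hydrogen. In partner B, C1 carries two hydrogens. The phenyl ring stays on N2 in the product.

How long are the new bonds at the saddle point? In the optimised structure the reacting atoms form a ring of five atoms, with C3-O8 at 2.11 Å and N2-C1 at 2.17 Å at the transition state. The product has C3-O8 measuring 1.36 Å at the product end of the path and N2-C1 measuring 1.46 Å.

How far has each bond come? Bond orders are Wiberg bond orders in the IAO basis and charges are IAO charges, at B3LYP-D3(BJ)/def2-SVP. The new bonds show a C3-O8 bond order of 0.24 at the transition state and an N2-C1 bond order of 0.31. The bonds already present in the partners show a C3-N4 bond order of 2.18, an O8-C1 bond order of 1.65 and an N4-N2 bond order of 1.36. C3-O8 has covered 22% of the way to its product bond order, and N2-C1 has covered 29% of the way to its product bond order.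

Where does this structure lie between the two ends? On average the two forming bonds stand at 26% of their change in bond order, and this is an early transition state. The calculation assigns the step a synchronicity of 0.87 at the transition state. The path has a single stage.

Which partner gives electrons? Partner A has given up 0.13 e of charge at the transition state, and partner B has taken up 0.13 e of charge at the transition state. At the carbon end of partner A, the calculation has -0.17 e on C3 at the reactant end of the path and -0.01 e on C3 at the transition state.

How high is the climb to this structure, and where does the step end? Unless something else is named, an energy here is a free energy (harmonic, 1 atm) at ωB97M-V/def2-TZVP on geometries from B3LYP-D3(BJ)/def2-SVP in the gas phase, and a barrier is counted from the complex of the two partners. The computed climb comes out as a barrier of 12.5 kcal/mol in free energy (harmonic, 1 atm) above the complex of the two partners at ωB97M-V/def2-TZVP//B3LYP-D3(BJ)/def2-SVP in the gas phase. The step closes with a -46.5 kcal/mol reaction energy in free energy (harmonic, 1 atm) between the minima at the two ends of the path at ωB97M-V/def2-TZVP//B3LYP-D3(BJ)/def2-SVP in the gas phase.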